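`c1cncc([C:3]2=[CH:1][C@H:7]3CC[C@@H:4]2[C:9]3=[O:8])c1`

C7-C9 and C4-C9: keep your eye on these two bonds as you read `c1cncc([C:3]2=[CH:1][C@H:7]3CC[C@@H:4]2[C:9]3=[O:8])c1>>[O+:8]#[C-:9].c1cncc([C:3]2=[CH:4]CC[CH:7]=[CH:1]2)c1`. The step drawn here, read from left to right, is a cheletropic loss of carbon monoxide from a cyclic ketone to a diene.

What do you have on the left? A bicyclic ketone: a six-membered carbon ring with a one-carbon bridge across it, and that bridge is a carbonyl group. Its carbon is C9, its oxygen is O8, and C9 is bonded to the bridgeheads C7 and C4. Each of C7 and C4 carries one hydrogen and a ring methylene group. C7 is also bonded to C1, which carries one hydrogen and is double-bonded to C3. C4 is bonded to C3 as well, and C3 carries a pyridine ring, joined through the ring carbon next but one to its nitrogen.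

And on the right? Two molecules. One is carbon monoxide, drawn with a formal negative charge on C9 and a formal positive charge on O8. The other is a diene with a six-membered carbon ring.

Which bonds are new, and which are gone? C7-C9 and C4-C9 are lost, and no pair of atoms gains a bond it lacked. C7-C1 rises to a double bond, C3-C4 rises to a double bond, C1-C3 drops to a single bond, and C9-O8 rises to a triple bond.

Each reaction energy is taken between the separate, relaxed molecules of the two sides; the two levels differ in how the energy is computed, not in the structures: the geometries are those of B3LYP-D3(BJ)/def2-SVP; the comparison is of electronic energies in the gas phase. At B3LYP-D3(BJ)/def2-SVP this step's reaction energy is 11.6 kcal/mol; at B3LYP-D3(BJ)/def2-TZVP it is 5.8 kcal/mol, a shift of -5.8 kcal/mol. Over 454 counted steps of this class, the same change of level shifts the reaction energy by -6.3 kcal/mol in the median, by -6.9 kcal/mol to -5.6 kcal/mol in eight of ten; this step, one of those counted, lies inside that span. Given a further step of the class, the estimate of the reaction energy at B3LYP-D3(BJ)/def2-TZVP is the value at B3LYP-D3(BJ)/def2-SVP less 6.3 kcal/mol, usually to within 0.7 kcal/mol (how far that span reaches from its median); it is the shift's spread that the margin measures: how near either level comes to the true value is another matter. Applied to this step, the rule turns 11.6 kcal/mol into 5.3 kcal/mol (less 6.3 kcal/mol); the calculation at B3LYP-D3(BJ)/def2-TZVP has 5.8 kcal/mol; the difference, 0.5 kcal/mol, is inside the margin.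

How often such an estimate holds was counted on some computed cases of the class; for further cases it may hold less often.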